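The forecaster could see the drawings and little else: the open-chain starting material, the bicyclic product, the bonds that change, the level and the medium. It could see no energy, no distance and no point on the path, so how high the climb is and what the structure at the top looks like stayed hidden. The step it faced is this: `c1coc(/[C:7](=[CH:9]\CCC[CH:3]=[CH2:4])[CH:1]=[CH2:6])c1>>c1coc([C:7]2=[CH:1][CH2:6][CH2:4][C@@H:3]3CCC[C@@H:9]32)c1`.

The step drawn here, read from left to right, is an intramolecular Diels-Alder reaction.

Start with what the drawing gives. The carbons C6, C1, C7 and C9 stand in a row as a four-carbon unit with two double bonds, and C7, one of its inner carbons, also carries the furan ring. A chain of three carbons runs from C9 to C3, and C3 belongs to the terminal double bond C3-C4. C6 and C4 are methylene ends, while C3 and C9 each carry one hydrogen and one end of the chain. Two new bonds form, C9-C3 and C6-C4. C7-C1 rises to a double bond, and C9-C7, C1-C6 and C3-C4 each drop to a single bond. The product has a six-membered ring fused to a five-membered ring, and the furan ring sits on the six-membered ring. C3 and C9 end up as the two carbons shared by both rings. The furan ring is drawn alike on both sides.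

The forecaster judged the process largely neutral, since the terminal double bond carries no activating group and the furan ring should enrich the four-carbon unit only mildly. It reasoned that the barrier would be set by lost conjugation and by the cost of closing the tether into the small ring. The forecaster expected that closure to be fairly easy. The forecaster also expected the two forming bonds to differ noticeably. It reasoned that C9-C3 would close the smaller ring and should be pulled short by the tether. It argued that the furan ring on C7 should raise the electron density at C9, so that end should be more advanced. The forecaster thought that C6-C4 should lag and stay longer, since it would join two unsubstituted end carbons. The forecaster pictured both bonds partly formed and expected a transition state midway along the path.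

The calculation takes up these questions one at a time. In the calculation, the path has a single stage. The saddle point on it has a single imaginary frequency of 497i cm-1. The ring fusion there is cis.

The setting, unless another is named: electronic energy, ωB97M-V/def2-TZVP//B3LYP-D3(BJ)/def2-SVP, the gas phase, with a barrier measured from the minimum at the reactant end of the path. The climb to the saddle point comes out as a 26.1 kcal/mol barrier at ωB97M-V/def2-TZVP//B3LYP-D3(BJ)/def2-SVP in the gas phase, in electronic energy, above the minimum at the reactant end of the path. The blind forecast of 27.0 kcal/mol for the barrier in electronic energy above the minimum at the reactant end of the path at ωB97M-V/def2-TZVP//B3LYP-D3(BJ)/def2-SVP in the gas phase proved 0.9 kcal/mol too high, which counts as a hit. The whole step, from open chain to bicycle, comes with a reaction energy of -35.5 kcal/mol at ωB97M-V/def2-TZVP//B3LYP-D3(BJ)/def2-SVP in the gas phase, in electronic energy, between the minima at the two ends of the path.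

Now the two new bonds, one at a time. The optimised structure has a C9-C3 distance of 2.24 Å at the transition state, set against a C9-C3 distance of 1.56 Å at the product end of the path. The blind forecast of 2.15 Å for C9-C3 at the transition state proved 0.09 Å too short, which counts as a hit. Next comes a C6-C4 distance of 2.25 Å, set against a C6-C4 distance of 1.54 Å at the product end of the path. The blind forecast of 2.35 Å for C6-C4 at the transition state proved 0.10 Å too long, which counts as a hit. C9-C3 at the transition state, 2.24 Å, and C6-C4, 2.25 Å, are about the same.

How far have the bonds come at the top of the climb? The charges are IAO charges and the bond orders are of Wiberg's kind, in the IAO basis, at B3LYP-D3(BJ)/def2-SVP. The new bonds show a C9-C3 bond order of 0.34 at the transition state and a C6-C4 bond order of 0.36. Along the four-carbon unit stand a C7-C1 bond order of 1.31, a C9-C7 bond order of 1.42 and a C1-C6 bond order of 1.54. The terminal double bond has a C3-C4 bond order of 1.53. C9-C3 has covered 35% of the way to its product bond order, and C6-C4 has covered 36% of the way to its product bond order. At the transition state, C6-C4 and C9-C3 are about equally far along, and along the path C6-C4 and C9-C3 change together. In the motion across the saddle point, of the stretching of the two forming bonds in the imaginary mode, C9-C3 makes up 44%. On average the two forming bonds stand at 36% of their change in bond order at the transition state. The blind forecast that the transition state would be central does not hold: the transition state is early.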